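In `O=[C:6]=[CH2:4].CC(F)=[C:7]=[O:2]>>C/C(F)=[C:7]1/[CH2:4][C:6](=O)[O:2]1`, which bonds have to be made and which have to be broken among C4, C6, C7 and O2?

As drawn, from left to right, this step is a [2+2] cycloaddition of two ketenes to a 4-alkylidene beta-lactone (the diketene type).

What is each molecule? On the left stand the unsubstituted ketene `C=C=O` and the ketene `CC(F)=C=O`, which carries a fluorine and a methyl group at its terminal carbon. On the right stands `C/C(F)=C1/CC(=O)O1`, a single lactone with a four-membered ring and an exocyclic carbon-carbon double bond.

Which bonds are new? C4-C7 forms between the methylene end of one ketene and the central carbon of the other. C6-O2 forms between the central carbon of the first ketene and the oxygen of the second.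

What is gone? C4-C6, a double bond on the left, drops to a single bond. C7-O2, also a double bond on the left, drops to a single bond. Neither pair of atoms comes apart.

What sits at the reacting atoms? Two hydrogens sit on C4. The fluorine and the methyl group sit one atom away from C7.

A single level serves throughout, B3LYP-D3(BJ)/def2-SVP in the gas phase, for geometries and harmonic frequencies too; each reaction energy is the difference between the separate, relaxed molecules of the two sides: what the product side has, less what the reactant side has; the class is one in which two molecules become one. This step's reaction energy: -41.0 kcal/mol in electronic energy, -36.0 kcal/mol with zero-point energy; the correction is +5.0 kcal/mol. The correction is a change in zero-point energy, the energy that every vibration keeps even at absolute zero: one molecule made from two has more vibrations than the two had together. Whatever the class, over 22,029 computed steps in which two molecules become one, the largest with 28 non-hydrogen atoms, +4.5 kcal/mol is the median correction, and from +3.4 kcal/mol to +5.6 kcal/mol lie four in five; for a similar step of a class not counted here: add 4.5 kcal/mol to its electronic reaction energy; margin 1.1 kcal/mol. That count is mostly of cycloadditions, though, and a whole class of any kind can lie outside its margin. In this one class 134 steps are counted: median correction +4.1 kcal/mol, four fifths of them between +3.8 kcal/mol and +4.7 kcal/mol; this step's own correction lies over that range. On a further step of the class the estimate of the reaction energy with zero-point energy is its electronic reaction energy plus 4.1 kcal/mol, give or take 0.6 kcal/mol, as far as that range reaches from the median; the two margins come from how far the corrections scatter; the error of the level itself is in neither. This step by the coarser rule: -36.5 kcal/mol, against -36.0 kcal/mol from the calculation, a gap of 0.5 kcal/mol, inside that rule's margin of 1.1 kcal/mol. The class's rule yields -41.0 kcal/mol plus 4.1 kcal/mol, that is -36.9 kcal/mol, and leaves 0.9 kcal/mol to the computed -36.0 kcal/mol: outside the class's margin of 0.6 kcal/mol; the nearer estimate is the coarser one.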